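`CC[C:9](C)=[N+:2]=[N-:4].OC[C:7]#[CH:1]`

Let us begin at C7, the one position that varies. Across our nine members this carbon, the inner end of the triple bond, carries hydroxymethyl, cyclopropyl, methyl, methylthio, ethoxy, methoxy, ethyl, 2-thienyl or methoxymethyl. On the left of the board we draw `CC[C:9](C)=[N+:2]=[N-:4]`, the same diazo partner for every member, with C9 as its carbon and N4 as its terminal nitrogen. On the right goes the other partner, for instance `OC[C:7]#[CH:1]`, with C1 as the end carbon that bears hydrogen. Written out for hydroxymethyl, the reaction is `CC[C:9](C)=[N+:2]=[N-:4].OC[C:7]#[CH:1]>>CC[C@@:9]1(C)[N:2]=[N:4][CH:1]=[C:7]1CO`.

What do all nine share? Two bonds form, C9-C7 and N4-C1, and the reacting atoms C9, N2, N4, C1 and C7 make up a ring of five atoms at the transition state. C9-N2 drops to a single bond. C7-C1 goes from triple to double as drawn. The product is `CC[C@@:9]1(C)[N:2]=[N:4][CH:1]=[C:7]1CO`, a ring of five atoms in which C7 keeps its group and is bonded to C9.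

The varied group sits directly on a reacting atom. We sort the members by the atom bonded to C7. Ethoxy and methoxy put oxygen there, and methylthio puts sulfur there. The other six put carbon there: the saturated carbons of methyl, ethyl and cyclopropyl, a carbon that itself bears oxygen in hydroxymethyl and methoxymethyl, and in 2-thienyl a ring carbon bonded to the ring sulfur.

Three questions go on the board. How high is each barrier? How far have the two new bonds come at the transition state? And which other quantity changes along with the barrier from member to member?

One convention for everything that comes: barriers are counted from the separated molecules; unless something else is named they are given in electronic energy, in the gas phase, at ωB97M-V/def2-TZVP//B3LYP-D3(BJ)/def2-SVP. We start with the oxygen pair, where the barrier in electronic energy above the separated molecules at ωB97M-V/def2-TZVP//B3LYP-D3(BJ)/def2-SVP in the gas phase for the ethoxy member, 10.2 kcal/mol, and that for the methoxy member, 9.9 kcal/mol, are about the same. Now we set the methylthio member against the methyl member: the barrier in electronic energy above the separated molecules at ωB97M-V/def2-TZVP//B3LYP-D3(BJ)/def2-SVP in the gas phase for the methylthio member, 9.2 kcal/mol, is lower than that for the methyl member, 15.0 kcal/mol. Next we put hydroxymethyl beside cyclopropyl: the barrier in electronic energy above the separated molecules at ωB97M-V/def2-TZVP//B3LYP-D3(BJ)/def2-SVP in the gas phase for the hydroxymethyl member, 10.8 kcal/mol, is lower than that for the cyclopropyl member, 13.7 kcal/mol. Then 2-thienyl goes beside methoxymethyl: the barrier in electronic energy above the separated molecules at ωB97M-V/def2-TZVP//B3LYP-D3(BJ)/def2-SVP in the gas phase for the 2-thienyl member, 10.7 kcal/mol, and that for the methoxymethyl member, 11.1 kcal/mol, are about the same. That leaves ethyl, where the calculation arrives at a 14.2 kcal/mol barrier in electronic energy above the separated molecules at ωB97M-V/def2-TZVP//B3LYP-D3(BJ)/def2-SVP in the gas phase for the ethyl member. Across the nine we have a range of 5.8 kcal/mol between the lowest and the highest value of the barrier in electronic energy above the separated molecules at ωB97M-V/def2-TZVP//B3LYP-D3(BJ)/def2-SVP in the gas phase in the series.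

Now the saddle point itself, and how far the bonds have come. For the vocabulary, by bond order is meant the Wiberg bond order in the IAO basis, by charge the IAO charge, at B3LYP-D3(BJ)/def2-SVP. The transition state is early in all nine members. Looking at the two new bonds in one member with sulfur on C7, C9-C7 and N4-C1 are about equally far along at the transition state of the methylthio member. The thiophene-type ring gives us a second case, where N4-C1 and C9-C7 are about equally far along at the transition state of the 2-thienyl member. We take methoxy as a case with oxygen on C7: C9-C7 stands at 27% of its change in bond order at the transition state of the methoxy member, and N4-C1 stands at 18% of its change in bond order.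

Our next quantity is the charge on C1, the atom at the far end of the triple bond from the varied group. With oxygen bonded to C7 we find -0.36 e on C1 at the transition state of the methoxy member and -0.37 e on C1 at the transition state of the ethoxy member. The sulfur-bonded member has -0.27 e on C1 at the transition state of the methylthio member. Among the groups with carbon on C7 we read -0.21 e on C1 at the transition state of the 2-thienyl member, -0.24 e on C1 at the transition state of the methoxymethyl member and -0.25 e on C1 at the transition state of the hydroxymethyl member. Beside them stand -0.25 e on C1 at the transition state of the methyl member, -0.26 e on C1 at the transition state of the ethyl member and -0.26 e on C1 at the transition state of the cyclopropyl member. Does the charge on C1 go along with the barrier here?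

Among the nine members, in nine of the twelve pairs that differ in both, the lower barrier in electronic energy above the separated molecules at ωB97M-V/def2-TZVP//B3LYP-D3(BJ)/def2-SVP in the gas phase goes with the more negative charge on C1 at the transition state, in the other three with the less negative; in eleven further pairs the barrier differs though that charge does not.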